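Look at the two molecules with me. At first sight the forecaster thought of a three-atom unit adding across a double bond, with both new bonds expected to be made in one go. You can draw that yourself. Partner A is `[O-:3][N+:7]#[C:4]Cl`, which bears O3, C4 and N7, and partner B is `C=CCOC(=O)[CH:2]=[CH2:6]`, which bears C2 and C6. The whole change is `Cl[C:4]#[N+:7][O-:3].C=CCOC(=O)[CH:2]=[CH2:6]>>C=CCOC(=O)[C@H:2]1[O:3][N:7]=[C:4](Cl)[CH2:6]1`. C4-C6 forms and O3-C2 forms, and the product `C=CCOC(=O)[C@@H:2]1[CH2:6][C:4](Cl)=[N:7][O:3]1` holds a ring of five atoms with one oxygen and one nitrogen in it. The chlorine stays on C4. The ester group stays on C2.

How did the reasoning go on from there? The forecaster reasoned that the ester group pulls electron density away from C2, and mistakenly thought that this would leave C6 as the nucleophilic end of the alkene, when the ester in fact makes C6 the electrophilic end. From that mistaken premise it reasoned that C6 would go for C4, and that the oxygen would then close onto C2. The forecaster thought the main orbital interaction lay at the carbon-carbon contact, so the carbon-carbon distance was expected to be the shorter of the two. The carbon-oxygen distance was expected to stay long.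

And the height of the barrier? The forecaster argued that the chlorine would make C4 more electrophilic, and that this should take something off the barrier. It reasoned that additions of this type should cost little in electronic energy, but that joining two molecules should cost entropy. The free-energy barrier was therefore expected to stand above the electronic one. Both forming bonds were expected to be much longer at the saddle point than in the product, with the pi systems of the reactants expected to be only partly disturbed.

Now the geometry that the calculation delivers. The reacting atoms form a ring of five atoms at the saddle point, with the ester carbonyl group s-cis to the reacting double bond. The optimised structure has C4-C6 measuring 2.26 Å at the transition state. The forecast of 2.18 Å for C4-C6 is 0.08 Å shorter than the calculated value and counts as a hit. What about the other contact? There you find O3-C2 measuring 2.47 Å. On this second distance, the forecast of 2.45 Å for O3-C2 is 0.02 Å shorter than the calculated value and counts as a hit. For scale, the finished ring shows C4-C6 measuring 1.50 Å at the product end of the path and O3-C2 measuring 1.46 Å.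

How far have the bonds come by then? A word on the yardstick: the bond orders are of Wiberg's kind, in the IAO basis and the charges are IAO charges, at B3LYP-D3(BJ)/def2-SVP. By that yardstick C4-C6 stands at 25% of its change in bond order at the transition state, and O3-C2 stands at 16% of its change in bond order. The alkene keeps a C6-C2 bond order of 1.68, and the three-atom unit keeps a C4-N7 bond order of 2.08. As to where the saddle point lies on the way, the blind forecast that the transition state would be early holds: the transition state is early.

What does it cost to get there? You need the convention before any energy: unless something else is named, an energy here is a free energy (low modes after Grimme, 1 atm) at ωB97M-V/def2-TZVP on geometries from B3LYP-D3(BJ)/def2-SVP in the gas phase, and a barrier is counted from the separated molecules. Begin with the cost of bending each partner into its shape at the saddle point: the electronic distortion energy of partner B at B3LYP-D3(BJ)/def2-SVP in the gas phase, 2.2 kcal/mol, is smaller than that of partner A, 11.1 kcal/mol. Against that cost stands an electronic interaction energy of -12.7 kcal/mol between the two distorted partners at the transition state at B3LYP-D3(BJ)/def2-SVP in the gas phase. The outcome in this kind of energy is a barrier in electronic energy above the separated molecules at B3LYP-D3(BJ)/def2-SVP in the gas phase that comes to 0.5 kcal/mol. The product side gives a reaction energy in free energy (low modes after Grimme, 1 atm) between the separate, relaxed molecules of the two sides at ωB97M-V/def2-TZVP//B3LYP-D3(BJ)/def2-SVP in the gas phase that comes to -41.0 kcal/mol. What remains is the climb itself, and the computed result is a barrier in free energy (low modes after Grimme, 1 atm) above the separated molecules at ωB97M-V/def2-TZVP//B3LYP-D3(BJ)/def2-SVP in the gas phase that comes to 19.6 kcal/mol. Set against this value, the blind forecast of 19.5 kcal/mol for the barrier in free energy (low modes after Grimme, 1 atm) above the separated molecules at ωB97M-V/def2-TZVP//B3LYP-D3(BJ)/def2-SVP in the gas phase lies 0.1 kcal/mol under the calculated value and counts as a hit.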